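`C[Si](C)(C)C[C@H:3](C)[C:2](=O)[CH:7]=[N+:6]=[N-:1]`

C3-C7 has to be made, C3-C2 and C7-N6 have to be broken: these are the bonds at stake in `C[Si](C)(C)C[C@H:3](C)[C:2](=O)[CH:7]=[N+:6]=[N-:1]>>C[Si](C)(C)C[C@H:3](C)[CH:7]=[C:2]=O.[N:6]#[N:1]`. As drawn, from left to right, this step is a Wolff rearrangement.

What is the starting molecule? It is an open-chain alpha-diazoketone, neutral overall. C2 is the carbonyl carbon, and it carries the oxygen, C3 and C7. C7 bears one hydrogen and the diazo group, in which N6 has a formal positive charge and the terminal N1 a formal negative charge.

What does C3 carry? C3 is a stereocentre with one hydrogen, a methyl group and a trimethylsilylmethyl group. The methylene carbon of that group stands between C3 and the silicon atom, and the silicon bears three methyl groups. Every bond of this group stays as drawn.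

Which carbon takes up C3? C7 does, the neighbour of C2 on the other side of the carbonyl carbon. C3 gives up C2 and is bonded to C7 in the product, and in the same step C7 gives up N6.

What becomes of the nitrogen atoms? N6 and N1 leave as dinitrogen, `[N:6]#[N:1]`. N6-N1 is a triple bond there, and neither nitrogen has a formal charge.

What is new in the organic product? `C[C@H:3]([CH:7]=[C:2]=O)C[Si](C)(C)C` is a ketene. C2-C7 rises to a double bond, and C2 now bears only the oxygen and C7. C7 now bears C3 and its hydrogen. The drawing of the product has C7 at C3 in the place that C2 holds in the drawing of the reactant, with the same arrangement of the other three groups at the stereocentre.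

The geometries come from B3LYP-D3(BJ)/def2-SVP; the barriers, electronic energies in the gas phase, count from the reactant at its lowest located minimum. 42.5 kcal/mol at M06-2X/def2-TZVP, 38.9 kcal/mol at ωB97M-V/def2-TZVP: this step's barrier moves by -3.6 kcal/mol between the two. The 101 steps of its class computed alike show -4.0 kcal/mol in the median for that change, eight of ten between -4.3 kcal/mol and -3.7 kcal/mol: this step lies over the upper end of that span. What to allow for on a next step of this class computed alike: 0.3 kcal/mol around the barrier at M06-2X/def2-TZVP with the class's median added, as in eight of ten or more of these steps. On this step itself 42.5 kcal/mol with the median added gives 38.5 kcal/mol, 0.4 kcal/mol from the 38.9 kcal/mol at ωB97M-V/def2-TZVP: outside that allowance; without the median added the miss is 3.6 kcal/mol; this step is itself among the 101 steps counted.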